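`C[C:5]#[N+:1][N-:7][C:8](c1ccoc1)=[O:6]`

A methyl group sits on C5 and a furan ring on C8 in the reaction as drawn: `C[C:5]#[N+:1][N-:7][C:8](c1ccoc1)=[O:6]>>C[c:5]1[n:1][n:7][c:8](-c2ccoc2)[o:6]1`. As drawn, from left to right, this step is a ring closure of an N-acyl nitrile imine to a 1,3,4-oxadiazole. The reactant `C[C:5]#[N+:1][N-:7][C:8](=[O:6])c1ccoc1` is one open chain: C5 is joined by a triple bond to N1, N1 by a single bond to N7, N7 by a single bond to C8, and C8 by a double bond to O6. N1 bears a formal positive charge and N7 a formal negative charge. Neither nitrogen carries a hydrogen or a substituent outside the chain. C5 has two neighbours, N1 and the methyl carbon, and O6 is bonded to C8 alone. C8 has three neighbours: N7, O6 and a carbon of the furan ring. That ring carbon is not bonded to the furan oxygen, and the furan oxygen stands outside the reacting chain. The furan ring and the methyl group are drawn unchanged on both sides of the arrow. C5 and O6, the two ends of the reacting chain, become bonded to each other: C5-O6 forms, and it is the one new bond of the step. No bond breaks. With the ring drawn in alternating single and double bonds, C8-O6 drops to a single bond, N7-C8 rises to a double bond, and C5-N1 drops from a triple to a double bond. The product `C[c:5]1[n:1][n:7][c:8](-c2ccoc2)[o:6]1` is uncharged and holds a new five-membered ring. In it, O6 bears both C5 and C8, while C5 still carries the methyl group and C8 the furan ring. Electronic energies in the gas phase, barriers from the reactant at its lowest located minimum; both levels on geometries from B3LYP-D3(BJ)/def2-SVP. -0.8 kcal/mol: by so much this step's barrier moves from B3LYP/def2-SVP, 7.8 kcal/mol, to B3LYP-D3(BJ)/def2-SVP, 7.0 kcal/mol. For that change the class's median is -1.1 kcal/mol over 97 steps computed alike; eight of ten lie between -1.2 kcal/mol and -0.8 kcal/mol; this step lies at the upper edge of that span. What to allow for on a next step of this class computed alike: 0.3 kcal/mol around the barrier at B3LYP/def2-SVP with the class's median added, as in eight of ten or more of these steps. On this step itself 7.8 kcal/mol with the median added gives 6.7 kcal/mol, 0.3 kcal/mol from the 7.0 kcal/mol at B3LYP-D3(BJ)/def2-SVP: within that allowance; taken as it is, the barrier at B3LYP/def2-SVP misses that at B3LYP-D3(BJ)/def2-SVP by 0.8 kcal/mol; this step is one of the 97 steps counted.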